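Look at the reaction as drawn, `O=[CH:9][CH2:5][N:6]=[CH2:7]>>O=[CH:9][N+:6](=[CH2:7])[CH2-:5]`. A formyl group sits on the methylene carbon C5: C9 bears one hydrogen and a double bond to oxygen. Next to C5 stands N6, the imine nitrogen, with a double bond to the methylene end C7. What changes in this step is this: a carbon-nitrogen bond forms and a carbon-carbon bond breaks; the class of this step holds steps that start from one molecule, taken from two public data sets and computed anew, that share one pattern of such changes with it. Of a structure only the changing bonds, and which of them have an atom in common, decide on membership; 10 non-hydrogen atoms is the largest member's size.

What do you have on the left? One open chain of five non-hydrogen atoms, oxygen, C9, C5, N6 and C7, with no formal charge on any of them. N6 has two carbon neighbours, C5 and C7. Which atom do the two changing bonds share? C9, the formyl carbon. C5-C9 breaks and C9-N6 forms in the same step, and the formyl group passes from C5 to its neighbour N6. Count the atoms on each side and you find the same number of each: reactant and product are isomers. What is new on the right? N6 bears three carbon neighbours, C5, C7 and C9, and a formal positive charge. C5 bears a formal negative charge, with N6 as its one non-hydrogen neighbour.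

Both barriers count from the minimum at the reactant end of the path, at B3LYP-D3(BJ)/def2-SVP in the gas phase, with geometries and harmonic frequencies of that level; in this class one molecule passes through the saddle point. A barrier with zero-point energy is the electronic barrier plus the change in the energy that vibrations retain at absolute zero. A correction of -1.0 kcal/mol leads from this step's barrier of 46.5 kcal/mol in electronic energy to 45.5 kcal/mol with zero-point energy. Among 250 steps of this class the correction runs from -3.1 kcal/mol to -1.7 kcal/mol in four cases of five, with -2.1 kcal/mol as its median; the step told here lies over that range. Taking 2.1 kcal/mol off the electronic barrier of each of these steps gave the one with zero-point energy to within 1.0 kcal/mol in at least four cases in five: the margin to keep. Tried on this step: 46.5 kcal/mol with 2.1 kcal/mol taken off comes to 44.4 kcal/mol; the calculation gives 45.5 kcal/mol: 1.1 kcal/mol off, outside the margin.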